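Acetyl member: `CC(=O)[C@@H:6]1[CH:2]=[CH:9][CH2:8][N:5]=[N:3]1>>CC(=O)/[CH:6]=[CH:2]\[CH:9]=[CH2:8].[N:5]#[N:3]`. 3-furyl member: `c1cc([C@@H:6]2[CH:2]=[CH:9][CH2:8][N:5]=[N:3]2)co1>>c1cc(/[CH:6]=[CH:2]\[CH:9]=[CH2:8])co1.[N:3]#[N:5]`. Taken from left to right as drawn, each of the two reactions is a retro-Diels-Alder loss of dinitrogen from a 3,6-dihydropyridazine to a diene.

One swap separates the acetyl member from the 3-furyl member: the group on C6, an acetyl group in the one and a 3-furyl group in the other. The reacting atoms carry the same labels in both drawings, so the bookkeeping needs doing once. Left-hand side of each: one molecule, a six-membered ring running C6, C2, C9, C8, N5, N3, with double bonds at C2-C9 and N5-N3. Right-hand side of each: two molecules, dinitrogen and an open-chain diene with the carbon sequence C6, C2, C9, C8. Two bonds break, C6-N3 and C8-N5. C6-C2 and C9-C8, single on the left, are double on the right. C2-C9 drops to a single bond. N5-N3, double on the left, is triple on the right. Where the group sits: directly on C6, one of the two carbons whose bonds to nitrogen break. The acetyl group is attached through its carbonyl carbon, the 3-furyl group through a ring carbon. On the right-hand side the group is on C6, now a terminal carbon of the diene; C8, the other terminal carbon, is a methylene end.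

Reactants and products keep their gas-phase structures, and the solvent model is applied to these in a single-point calculation; two reaction energies within 1.0 kcal/mol of each other are too close to call; otherwise the more negative one is named as the lower; what is compared throughout is the electronic reaction energy at B3LYP-D3(BJ)/def2-SVP; both reaction energies are defined alike: the difference between the separate, relaxed molecules of the two sides, with the left-hand side subtracted. For the reaction energy in the gas phase the calculation returns -35.2 kcal/mol for the acetyl member and -36.5 kcal/mol for the 3-furyl member: a difference of 1.3 kcal/mol, and the 3-furyl member lies lower. Taken in a conductor-like polarizable continuum model of acetonitrile, the reaction energy is -32.7 kcal/mol in the acetyl member's case and -33.8 kcal/mol in the 3-furyl member's; the two differ by 1.1 kcal/mol, with the 3-furyl member the lower. Subtracting the acetyl member's reaction energy from the 3-furyl member's gives the energy of a formal exchange: the 3-furyl member's reaction forwards, the acetyl member's backwards. From the gas phase to the conductor-like model of acetonitrile, +2.5 kcal/mol is the shift of the acetyl member's reaction energy and +2.7 kcal/mol that of the 3-furyl member's; the difference was -1.3 kcal/mol and becomes -1.1 kcal/mol: a change of 0.2 kcal/mol. For this class the count runs over 315 pairs, which draw on 253 reactions: signs aside, the median is 3.2 kcal/mol for a reaction energy's shift and 0.4 kcal/mol for a difference's change, and 0.8 kcal/mol bounds the change in eight pairs out of ten; of 240 pairs with a lower member in the gas phase, that member is still the lower in the conductor-like model of acetonitrile in 221, the other one in 1, and the call is too close in 18; this pair was itself counted for the class. For a pair of the class that was not counted, the difference in the conductor-like model of acetonitrile can be put equal to the one in the gas phase, a rule that is off by 0.8 kcal/mol or less eight times out of ten; of the 240 ranked pairs the ranking survives in 221; for a single reaction energy the median shift is 3.2 kcal/mol: at least twice a difference's 0.4 kcal/mol; the accuracy of the continuum model is not what these counts test. In this pair the difference changes by 0.2 kcal/mol, within the rule's 0.8 kcal/mol; the ranking is the same both times: the 3-furyl member lies lower in the gas phase and in the conductor-like model of acetonitrile.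

How often such an estimate holds was counted on some computed cases of the class; for further cases it may hold less often.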